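I start from the drawing: `CCC(=O)[N-:5][N+:1](C)=[CH2:6].C[CH:7]=[CH2:8]>>CCC(=O)[N:5]1[N:1](C)[CH2:6][C@H:7](C)[CH2:8]1`. N5 carries the propanoyl group and a formal negative charge. N1, next to it, carries a methyl group and a formal positive charge. C6 is an unsubstituted methylene, double-bonded to N1. In propene, C7 carries a methyl group and C8 is a terminal methylene. As drawn, from left to right, this step is a 1,3-dipolar cycloaddition of an azomethine imine to an alkene. C6-C7 forms. N5-C8 forms. C6-N1 drops to a single bond, and C7-C8 drops to a single bond. The product has one five-membered ring.

What can be said from the structures alone? The forecaster reasoned that delocalization of the negative charge into the carbonyl group would make the dipole less reactive. It thought that propene had no group to lower the frontier orbital gap. The forecaster expected both factors to push the barrier up. It reasoned that the unsubstituted methylene at C6 would work the other way. For the whole step, the forecaster argued that two pi bonds would give way to two sigma bonds. It expected that exchange to release energy. The forecaster assumed that the new carbon-carbon and nitrogen-carbon bonds would outweigh the lost charge separation of the dipole.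

Now I turn to the calculation, and I take the bare electronic energy first. Unless something else is named, an energy here is an electronic energy at ωB97M-V/def2-TZVP on geometries from B3LYP-D3(BJ)/def2-SVP in the gas phase and a barrier is counted from the separated molecules. Here the climb comes to a 13.6 kcal/mol barrier above the separated molecules, in electronic energy at ωB97M-V/def2-TZVP//B3LYP-D3(BJ)/def2-SVP in the gas phase. On that barrier, the blind forecast of 20.0 kcal/mol for the barrier in electronic energy above the separated molecules at ωB97M-V/def2-TZVP//B3LYP-D3(BJ)/def2-SVP in the gas phase lies 6.4 kcal/mol over the calculated value.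

Next I go through the kinds of energy. Zero-point energy is the vibrational energy a molecule keeps even in its lowest vibrational state. With that term included, I have a 15.4 kcal/mol barrier above the separated molecules, in electronic energy with zero-point energy at ωB97M-V/def2-TZVP//B3LYP-D3(BJ)/def2-SVP in the gas phase. Enthalpy brings me to a 14.6 kcal/mol barrier above the separated molecules, in enthalpy at ωB97M-V/def2-TZVP//B3LYP-D3(BJ)/def2-SVP in the gas phase. Free energy is the next stop, and there I write down a 28.3 kcal/mol barrier above the separated molecules, in free energy (harmonic, 1 atm) at ωB97M-V/def2-TZVP//B3LYP-D3(BJ)/def2-SVP in the gas phase. The low modes are the next thing to treat, and I note a 28.5 kcal/mol barrier above the separated molecules, in free energy (low modes after Grimme, 1 atm) at ωB97M-V/def2-TZVP//B3LYP-D3(BJ)/def2-SVP in the gas phase. Now I change the standard state, and the harmonic treatment stands at a 26.5 kcal/mol barrier above the separated molecules, in free energy (harmonic, 1 M) at ωB97M-V/def2-TZVP//B3LYP-D3(BJ)/def2-SVP in the gas phase. I finish this line with a 26.6 kcal/mol barrier above the separated molecules, in free energy (low modes after Grimme, 1 M) at ωB97M-V/def2-TZVP//B3LYP-D3(BJ)/def2-SVP in the gas phase.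

Now I keep the geometries and change the level. With the saddle point and the minima on both sides kept as optimised at B3LYP-D3(BJ)/def2-SVP, the barrier in electronic energy above the separated molecules in the gas phase comes to 8.5 kcal/mol at B3LYP-D3(BJ)/def2-SVP, 12.1 kcal/mol at M06-2X/6-311+G(d,p), 10.2 kcal/mol at PBE0-D3(BJ)/def2-TZVP, 14.0 kcal/mol at ωB97X-D/def2-TZVP and 13.6 kcal/mol at ωB97M-V/def2-TZVP. I compare each with the geometry's own level, one at a time. From B3LYP-D3(BJ)/def2-SVP to M06-2X/6-311+G(d,p)//B3LYP-D3(BJ)/def2-SVP the barrier, counted from the separated molecules, rises by 3.6 kcal/mol; both barriers are in electronic energy in the gas phase. Then, from B3LYP-D3(BJ)/def2-SVP to PBE0-D3(BJ)/def2-TZVP//B3LYP-D3(BJ)/def2-SVP the barrier, counted from the separated molecules, rises by 1.7 kcal/mol; both barriers are in electronic energy in the gas phase. Finally, from B3LYP-D3(BJ)/def2-SVP to ωB97X-D/def2-TZVP//B3LYP-D3(BJ)/def2-SVP the barrier, counted from the separated molecules, rises by 5.5 kcal/mol; both barriers are in electronic energy in the gas phase.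

Where does the step lead? The path ends in a reaction energy that comes to -43.9 kcal/mol between the minima at the two ends of the path, in electronic energy at ωB97M-V/def2-TZVP//B3LYP-D3(BJ)/def2-SVP in the gas phase. I also note a reaction energy that comes to -40.0 kcal/mol between the minima at the two ends of the path, in electronic energy at B3LYP-D3(BJ)/def2-SVP in the gas phase. I then take a reaction energy that comes to -48.0 kcal/mol between the separate, relaxed molecules of the two sides, in electronic energy at ωB97M-V/def2-TZVP//B3LYP-D3(BJ)/def2-SVP in the gas phase. The blind forecast of -38.0 kcal/mol for the reaction energy in electronic energy between the separate, relaxed molecules of the two sides at ωB97M-V/def2-TZVP//B3LYP-D3(BJ)/def2-SVP in the gas phase lies 10.0 kcal/mol over the calculated value.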